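Which bonds have to be made and broken, atom by atom, in `F/[CH:9]=[CH:6]/[CH:5]=[CH2:2].O=C[CH:7]=[CH2:4]>>O=C[C@@H:7]1[CH2:2][CH:5]=[CH:6][C@H:9](F)[CH2:4]1`? As drawn, from left to right, this step is a Diels-Alder reaction. Let us take it patiently. Two bonds are new on the product side, C2-C7 and C9-C4, and no pair of bonded atoms comes fully apart. On the left stand two molecules. The diene `[CH2:2]=[CH:5]/[CH:6]=[CH:9]/F` is a chain of four carbons, C2, C5, C6 and C9, with double bonds at C2-C5 and C6-C9 and a fluorine on C9. Its partner `[CH2:4]=[CH:7]C=O` has the double bond C7-C4, with a formyl group on C7. C2 and C4 are both methylene ends. On the right stands one molecule, `O=C[C@@H:7]1[CH2:2][CH:5]=[CH:6][C@H:9](F)[CH2:4]1`, a six-membered ring of carbons running C7, C2, C5, C6, C9, C4 and back to C7. C2-C5, C6-C9 and C7-C4 each drop to a single bond, and C5-C6 rises to a double bond. C9 and C7, the two substituted ring carbons, are both joined to C4. The two levels differ in how the energy is computed, not in the structures: the geometries are those of B3LYP-D3(BJ)/def2-SVP; the comparison is of electronic energies in the gas phase; reaction energies are differences between the separate, relaxed molecules of the two sides. From M06-2X/def2-TZVP to ωB97M-V/def2-TZVP this step's reaction energy goes from -44.8 kcal/mol to -46.6 kcal/mol, a shift of -1.8 kcal/mol. Among the 4,069 steps counted for this class, shifts run from -4.1 kcal/mol to -1.8 kcal/mol in eight cases of ten, with a median of -2.7 kcal/mol; this step is among those counted and lies at the upper end of that span. With a further step of this class in hand, take 2.7 kcal/mol off its reaction energy at M06-2X/def2-TZVP to estimate the one at ωB97M-V/def2-TZVP; 1.4 kcal/mol is the margin, as far as that span reaches from the median; that margin is on the change of level alone. Worked on this step, -44.8 kcal/mol less 2.7 kcal/mol makes -47.5 kcal/mol; the value computed at ωB97M-V/def2-TZVP is -46.6 kcal/mol; the difference, 0.9 kcal/mol, is inside the margin.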